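A: How high is the barrier for this step? Start with the drawing.

B: Here is the step. `[Pd:1]([C@@H:5]([CH2:4]c1cc(cc2c1N(CCCCCl)C(=O)C2=O)Br)C(=O)OC)([Br:3])<-[P:6](C(C)C)(C(C)C)C(C)C>>[PdH:1]<-1(<-[CH:5](=[CH:4]1c1cc(cc2C(=O)C(N(CCCCCl)c12)=O)Br)C(OC)=O)(<-[P:6](C(C)C)(C(C)C)C(C)C)[Br:3]` What happens here is the loss of a beta hydrogen from a palladium alkyl to the metal. The alkyl carbon C5 carries a methyl ester, and C4 carries a brominated aromatic ring fused to a ring with adjacent carbonyls and a chloroalkyl chain on its nitrogen.

A: What sits on the metal?

B: At the start Pd1 holds triisopropylphosphine and bromide. At the start H4 and C4 are held by Pd1 in an agostic contact, which the drawing leaves out.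

A: What changes in the bonds?

B: In the drawing Pd1-H4 forms while C4-H4 breaks; C4 joins Pd1 as part of the bound alkene.

A: Where do the numbers come from?

B: Behind both geometries and energies stands a neural network potential, OrbMol v2.

A: And the forecast?

B: The forecaster had the drawing, the kind of step and a note on the starting form, and no number. It reasoned that the start already leaned C4-H4 into the open site, so a small barrier looked likely. It judged that a hydrogen arriving opposite bromide met a weak partner on a fairly electrophilic metal. It counted the aryl group on C4 and the ester on C5 as helpers. Against these it set the bulky phosphine and the ortho nitrogen substituent, which hindered bringing C4 and C5 side-on to the metal at some cost in energy. It pictured a late saddle point, with the metal-hydrogen bond almost complete and C4-H4 well stretched.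

A: How far has the hydrogen left C4?

B: At the start C4-H4 is 1.23 Å, at the saddle point 1.68 Å. The guess of 1.50 Å for C4-H4 at the transition state lay 0.18 Å too short.

A: And the metal?

B: Pd1-H4 goes from 1.55 Å at the transition state to 1.53 Å at the end. For Pd1-H4 at the saddle the forecast stood at 1.60 Å, 0.05 Å too long.

A: And the carbons?

B: At the start Pd1-C4 is 2.26 Å, at the saddle point 2.23 Å. At the transition state Pd1-C5 reads 2.16 Å; it is 2.05 Å at the start and 2.27 Å at the end. C5-C4 moves from 1.48 Å at the start to 1.41 Å in the transition state and to 1.37 Å at the end. The bound alkene ends with its two groups on opposite sides of the double bond.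

A: And the other ligands?

B: Pd1-P6 comes to 2.30 Å at the saddle, against 2.35 Å at the start and 2.27 Å at the end. Pd1-Br3 passes from 2.44 Å at the start to 2.48 Å at the transition state and to 2.52 Å at the end. On Pd1, C5 lies opposite P6 at the start and the former H4 opposite Br3 at the end; forms with the ligands rearranged were left out.

A: How were the energies obtained?

B: OrbMol v2 approximates ωB97M-V/def2-TZVPD; a small network trained at this level on similar steps corrected its electronic energies.

A: On what footing?

B: The scale is gas-phase electronic energy, from the starting form. The step has a barrier that comes to 2.4 kcal/mol. The path started from a single initial conformer. The guess for the barrier, 6.0 kcal/mol, proved 3.6 kcal/mol too high.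

A: Does the start or the end lie lower?

B: End minus start is 0.3 kcal/mol, too little to call one the lower.

A: How far can the barrier be trusted?

B: One barrier of the step, forward or back, is near the error of the method. Zero-point energy is missing from the electronic energies, while a hydrogen moves in this step.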